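In `C[N+:8](C)([CH2:6][CH3:3])[CH-:9][c:4]1ccc(C#N)cc1>>[CH2:3]=[CH2:6].C[N:8](C)[CH2:9][c:4]1ccc(C#N)cc1`, the bond to be made is H3-C9, and the bonds to be broken are H3-C3 and C6-N8. The step drawn here, read from left to right, is an alpha',beta elimination of a free ammonium ylide over five centres, the ylide carbon taking the beta hydrogen, giving an alkene and a tertiary amine. The reactant `[CH3:3][CH2:6][N+:8](C)(C)[CH-:9][c:4]1ccc(C#N)cc1` carries two opposite formal charges on neighbouring atoms: the positive charge stands on N8 and the negative charge on C9. Besides C6 and C9, N8 bears two methyl groups. C6 is the methylene carbon of an ethyl group, and C3 is the methyl end of that group, holding H3 and two other hydrogens. C9 bears one hydrogen and is joined to C4, a carbon of a six-membered benzene ring, and the cyano group stands on the ring carbon para to C4. In the alkene `[CH2:3]=[CH2:6]`, C3-C6 rises to a double bond, and each of these two carbons bears two hydrogens. In the tertiary amine `C[N:8](C)[CH2:9][c:4]1ccc(C#N)cc1`, C9 is a neutral methylene carbon that has gained H3, while N8 is neutral and bears C9 and the two methyl groups. Both barriers are electronic energies in the gas phase, counted from the reactant at its lowest located minimum, on geometries from B3LYP-D3(BJ)/def2-SVP. The barrier of this step: 13.2 kcal/mol at B3LYP-D3(BJ)/def2-SVP; 13.9 kcal/mol at B3LYP-D3(BJ)/def2-TZVP; the move, +0.7 kcal/mol. The class's own record, 35 steps computed alike: a median move of +0.9 kcal/mol, eight of ten from +0.4 kcal/mol to +1.4 kcal/mol: this step lies inside that span. The B3LYP-D3(BJ)/def2-TZVP barrier of a next step computed alike is estimated from its B3LYP-D3(BJ)/def2-SVP barrier by adding the class's median, and 0.5 kcal/mol is the allowance: eight of ten or more of the steps counted came within the allowance. With nothing added this step's barriers at B3LYP-D3(BJ)/def2-SVP and at B3LYP-D3(BJ)/def2-TZVP lie 0.7 kcal/mol apart; with the median added the sum reads 14.1 kcal/mol and misses by 0.2 kcal/mol: within the allowance. The 35 steps counted include this step.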